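Which bonds have to be made and which broken in `C[C:7]#[CH:8].C[BH:3]C>>C/[CH:7]=[CH:8]/[B:3](C)C`? Two form, C8-B3 and C7-H3, and one breaks, B3-H3.

The step drawn here, read from left to right, is a hydroboration of an alkyne by a free monomeric borane, boron and hydrogen adding to one side over four centres.

What are the molecules on each side? On the left stand propyne, `C#CC`, and dimethylborane, `CBC`. On the right stands one molecule, the alkenylborane `C/C=C/B(C)C`.

What sits at the reacting atoms? In propyne, C7 carries a methyl group and C8 a hydrogen, and in the borane, B3 carries two methyl groups beside H3. In the product, C8 carries B3 and its hydrogen, and C7 carries the methyl group and the former H3.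

How is the link between the two carbons drawn? C8-C7 is a triple bond on the left and a double bond on the right. Across that double bond, the methyl group on C7 and B3 on C8 are drawn trans, which places H3 and B3 on one side.

A reaction energy is the difference between the separate, relaxed molecules of the two sides; the comparison is of electronic energies in the gas phase; only the level of the energy changes: the geometries are those of B3LYP-D3(BJ)/def2-SVP. This step's reaction energy is -49.2 kcal/mol at B3LYP/def2-SVP and -53.4 kcal/mol at B3LYP-D3(BJ)/def2-SVP; that is a shift of -4.2 kcal/mol. Within the class, over 104 counted steps, the shift has a median of -5.3 kcal/mol, eight of ten from -8.0 kcal/mol to -4.2 kcal/mol; among those counted, this step lies at the upper end of that span. Given a further step of the class, take 5.3 kcal/mol off the value at B3LYP/def2-SVP, and the result estimates its reaction energy at B3LYP-D3(BJ)/def2-SVP, with a margin of 2.7 kcal/mol (how far the span above reaches from its median); such a margin covers the move from one level to the other and says nothing of the error left at the second. For this step the rule yields -49.2 kcal/mol less 5.3 kcal/mol, that is -54.5 kcal/mol; the value computed at B3LYP-D3(BJ)/def2-SVP is -53.4 kcal/mol; the difference, 1.1 kcal/mol, is inside the margin.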